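`C[c:10]1[n:11][n:7][cH:2][n:9][n:1]1.CS(=O)(=O)[C:6](C)=[CH2:3]>>CS(=O)(=O)[C@:6]1(C)[C@:10]2(C)[N:11]=[N:7][C@@H:2]([N:9]=[N:1]2)[CH2:3]1`

`C[c:10]1[n:11][n:7][cH:2][n:9][n:1]1.C[C:6](C)=[CH2:3]>>C[C@:10]12[N:11]=[N:7][C@H:2]([N:9]=[N:1]1)[CH2:3][C:6]2(C)C`

The two reactions drawn here belong to one class: read from left to right, each is a Diels-Alder reaction of an azine with an alkene or allene.

Both the methylsulfonyl member and the methyl member start from the same azine, a tetrazine: a six-membered ring of four nitrogen atoms and two carbon atoms, in the sequence C10, N11, N7, C2, N9, N1. C10 carries a methyl group and C2 a hydrogen. The partner in each reaction is an alkene with a methylene end, C3, doubly bonded to C6, and C6 carries a methyl group in both. Two bonds form between the partners, C10-C6 and C2-C3, and no bond is drawn as breaking. Within the ring, N1-N9 and N11-N7 rise to double bonds, while C10-N1, C10-N11, N9-C2 and N7-C2 drop to single bonds; C6-C3 drops to a single bond as well. The one group that is changed stands on C6, an atom that gains a bond: the methylsulfonyl member has a methylsulfonyl group there, the methyl member a second methyl group. Each product is a bicycle in which three two-atom bridges, N11-N7, N1-N9 and C6-C3, link the bridgehead atoms C10 and C2.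

Both levels are asked on one set of geometries, optimised at B3LYP-D3(BJ)/def2-SVP; all barriers here are electronic energies in the gas phase; at 1.0 kcal/mol or less a gap counts as too close to call; either member's barrier starts from the separated molecules. For the methylsulfonyl member the barrier at B3LYP-D3(BJ)/def2-SVP is 11.0 kcal/mol, for the methyl member it is 10.6 kcal/mol: the two lie 0.4 kcal/mol apart, too close to call. The barriers at ωB97M-V/def2-TZVP are 18.6 kcal/mol for the methylsulfonyl member and 15.4 kcal/mol for the methyl member; the methyl member's is the lower by 3.2 kcal/mol. From B3LYP-D3(BJ)/def2-SVP to ωB97M-V/def2-TZVP the methylsulfonyl member's barrier moves by +7.6 kcal/mol and the methyl member's by +4.8 kcal/mol: the gap (the methyl member's barrier less the methylsulfonyl member's) goes from -0.4 kcal/mol to -3.2 kcal/mol and so moves by 2.8 kcal/mol. With 406 pairs of 314 reactions of this class counted, barriers move by 4.0 kcal/mol in the median, gaps by 0.6 kcal/mol, each taken without its sign; in eight of ten pairs the gap moves by 1.5 kcal/mol at most; the order that is called at B3LYP-D3(BJ)/def2-SVP, in 254 pairs, stands at ωB97M-V/def2-TZVP in 202, is turned round in 7 and is too close to call in 45; this pair is among those counted. With a further pair of the class in view, the gap at ωB97M-V/def2-TZVP is usually found within 1.5 kcal/mol of the gap at B3LYP-D3(BJ)/def2-SVP; against a gap's 0.6 kcal/mol, a barrier's own median move is 4.0 kcal/mol: twice as much or more; these numbers are on the change of level alone, not on how true either level is. This pair's gap moves by 2.8 kcal/mol, beyond the 1.5 kcal/mol that eight of ten keep; at B3LYP-D3(BJ)/def2-SVP the two are too close to call; at ωB97M-V/def2-TZVP the methyl member has the lower barrier.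

How often such an estimate holds was counted on some computed cases of the class; for further cases it may hold less often.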